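`CO[C:5]1=[C:2](Cl)[C:6](=[O:7])[C:8](=[O:1])[O:4]1>>CO[C:5]([C:2](Cl)=[C:6]=[O:7])=[O:4].[C-:8]#[O+:1]` and `CC(C)[C:5]1=[C:2](Cl)[C:6](=[O:7])[C:8](=[O:1])[O:4]1>>CC(C)[C:5]([C:2](Cl)=[C:6]=[O:7])=[O:4].[C-:8]#[O+:1]`.

One class holds both reactions shown: taken from left to right as drawn, either one is a loss of carbon monoxide from a furan-2,3-dione to an alpha-oxoketene.

One group is changed between the two structures: the methoxy member carries methoxy on C5, and the isopropyl member carries isopropyl there. Each left-hand side is one molecule, a five-membered ring with one ring oxygen, two adjacent carbonyl groups and a chlorine on a ring carbon. Each right-hand side is two molecules: an open-chain ketene and carbon monoxide.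

For both members, O4-C8 breaks and C8-C6 breaks, and the ring is gone. C8 and O1 make up the carbon monoxide, with C8-O1 risen to a triple bond. O4-C5 rises to a double bond, which makes O4 a carbonyl oxygen on C5. C2-C5 drops to a single bond. C6-C2 rises to a double bond, and C2, C6 and O7 form the ketene unit.

The changed group sits directly on C5, an atom whose bonds change, on both sides. On the left-hand side C5 is the ring carbon between O4 and C2; on the right-hand side it is the carbonyl carbon attached to C2. That carbonyl is an ester in the methoxy member and a ketone in the isopropyl member.

Reactants and products keep their gas-phase structures, and the solvent model is applied to these in a single-point calculation; neither the kind of energy nor the level changes: each number is an electronic reaction energy at B3LYP-D3(BJ)/def2-SVP; a reaction energy is, for both members, the difference between the separate, relaxed molecules of the two sides, left-hand side subtracted from right-hand side; which member has the lower, that is the more negative, reaction energy is said only for differences above 1.0 kcal/mol.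

The methoxy member has a reaction energy of 12.9 kcal/mol in the gas phase, the isopropyl member one of 25.3 kcal/mol; the difference comes to 12.4 kcal/mol, and the lower value belongs to the methoxy member.

In a conductor-like polarizable continuum model of acetonitrile, 16.4 kcal/mol is computed as the reaction energy of the methoxy member, 27.6 kcal/mol as that of the isopropyl member; the difference comes to 11.2 kcal/mol, and the lower value belongs to the methoxy member.

On paper, the isopropyl member's reaction forwards and the methoxy member's backwards add up to an exchange, whose energy is the isopropyl member's reaction energy less the methoxy member's.

From the gas phase to the conductor-like model of acetonitrile, +3.5 kcal/mol is the shift of the methoxy member's reaction energy and +2.3 kcal/mol that of the isopropyl member's; the difference reads +12.4 kcal/mol in the gas phase and +11.2 kcal/mol in the conductor-like model of acetonitrile and so changes by 1.2 kcal/mol.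

Within the class (387 counted pairs from 281 reactions), a pair's difference changes by a median of 0.4 kcal/mol, against 1.8 kcal/mol for a reaction energy alone, both as sizes; in eight pairs out of ten the change is 1.0 kcal/mol or less; for the 227 pairs that can be ranked in the gas phase, the ranking in the conductor-like model of acetonitrile is the same in 215, reversed in 1 and too close to call in 11; this pair was itself counted for the class.

For one more pair from the class, take the difference in the conductor-like model of acetonitrile to be its value in the gas phase: within 1.0 kcal/mol of that value eight times out of ten; the ranking is kept in 215 of 227 ranked pairs; single reaction energies are shifted at least twice as much, 1.8 kcal/mol against 0.4 kcal/mol in the median; agreement between the two settings is counted; the accuracy of the continuum model is a separate matter.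

For this pair the rule is off by 1.2 kcal/mol, a miss outside the 1.0 kcal/mol that covers eight pairs in ten; the methoxy member stays the lower member, in the gas phase and in the conductor-like model of acetonitrile.

How often such an estimate holds was counted on some computed cases of the class; for further cases it may hold less often.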